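In the reaction `C[C:1](C)=[NH:8].[H]/[N:4]=[C:2](/C)N>>C[C:1]1(C)[NH:8][C:2](C)(N)[NH:4]1`, two methyl groups sit on C1, the carbon of the imine, and its nitrogen N8 carries one hydrogen. The partner is an amidine: C2 carries a methyl group and an amino group, and N4, doubly bonded to C2, carries one hydrogen. The step joins these two molecules into one. Steps of two public data sets, computed anew, with the same pattern of forming, breaking and order-changing bonds between the same elements make up its class. Each partner brings one carbon-nitrogen double bond to the step: C1-N8 in the imine and C2-N4 in the amidine. C1 and C2 are each bonded to three atoms, N8 and N4 each to two. Neither C1 nor C2 carries a hydrogen, and no atom in either molecule has a formal charge. Two bonds form, and each joins a carbon of one partner to the nitrogen of the other: C2-N8 forms between the amidine carbon and the imine nitrogen, and N4-C1 forms between the amidine nitrogen and the imine carbon. C1-N8 drops to a single bond, and C2-N4 drops to a single bond. No bond breaks, no atom leaves, and N8 and N4 each keep their hydrogen. The amino group on C2 and the three methyl groups keep all their bonds. At the saddle point C1, N8, C2 and N4 form a ring of four atoms. New in the product is a saturated ring in which carbon and nitrogen alternate: C1 now has two nitrogen neighbours beside its two methyl groups, and C2 has three nitrogen neighbours beside its methyl group. Geometries from B3LYP-D3(BJ)/def2-SVP; on them electronic energies in the gas phase, barriers from the separated molecules. Between B3LYP/def2-SVP and B3LYP-D3(BJ)/def2-SVP this step's barrier moves by -6.9 kcal/mol: from 51.6 kcal/mol to 44.7 kcal/mol. The 31 steps of its class computed alike show -6.5 kcal/mol in the median for that change, eight of ten between -6.9 kcal/mol and -5.5 kcal/mol: this step lies at the lower edge of that span. The barrier at B3LYP/def2-SVP with the class's median added came within 1.0 kcal/mol of the barrier at B3LYP-D3(BJ)/def2-SVP in eight of ten or more of these steps: allow for as much on a next step of the class. On this step itself 51.6 kcal/mol with the median added gives 45.1 kcal/mol, 0.4 kcal/mol from the 44.7 kcal/mol at B3LYP-D3(BJ)/def2-SVP: within that allowance; with nothing added the two barriers lie 6.9 kcal/mol apart; this step is one of the 31 steps counted.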